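Take the reaction as drawn, `CS(=O)(=O)[N:1]=[N+:2]=[N-:7].Brc1ccc(C[C:9]#[CH:4])cc1>>CS(=O)(=O)[n:1]1[n:2][n:7][cH:4][c:9]1Cc1ccc(Br)cc1`: which bonds have to be made, and which have to go? Two new bonds form, N1-C9 and N7-C4, each joining a nitrogen of one molecule to a carbon of the other. As drawn, from left to right, this step is a 1,3-dipolar cycloaddition of an azide to an alkyne.

What do you have on the left? Two molecules. One is methanesulfonyl azide: a sulfur carries a methyl group and two oxygens and is bound to N1, which opens the chain of N1, N2 and N7. That chain bears formal charges, a plus on N2 and a minus on N7. The other molecule is a terminal alkyne: C4 carries a hydrogen, while C9 carries a methylene group, and that methylene links to a benzene ring with a bromine in the para position.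

And on the right? One molecule, a triazole, whose ring has five members, three nitrogens in a row and two carbons. Its ring runs N1, N2, N7, C4, C9 and closes back on N1. Between C9 and C4 the triple bond of the alkyne has given way to a ring bond, and the formal charges of the azide chain are gone. Does either molecule lose an atom? No, every atom of both reactants stands in the product. The sulfonyl group sits on N1, which is bonded to C9, the carbon with the methylene group. N7 carries no substituent and is bonded to C4, the carbon with the hydrogen.

A reaction energy is the difference between the separate, relaxed molecules of the two sides; one set of geometries, optimised at B3LYP-D3(BJ)/def2-SVP, serves both levels; the energies are electronic, in the gas phase. For this step the calculation gives a reaction energy of -60.0 kcal/mol at B3LYP/def2-SVP and of -71.4 kcal/mol at B3LYP-D3(BJ)/def2-SVP: the reaction energy shifts by -11.4 kcal/mol. For this class (427 counted steps), the shift has its median at -6.7 kcal/mol; -8.2 kcal/mol to -5.3 kcal/mol holds eight of ten; this step, one of those counted, lies under that span. For a further step of this class, the class's rule gives its reaction energy at B3LYP-D3(BJ)/def2-SVP as the one at B3LYP/def2-SVP less 6.7 kcal/mol; the margin is 1.5 kcal/mol (how far the span above reaches from its median); such a margin covers the move from one level to the other and says nothing of the error left at the second. On this step: -60.0 kcal/mol less 6.7 kcal/mol gives -66.7 kcal/mol; at B3LYP-D3(BJ)/def2-SVP the calculation gives -71.4 kcal/mol, a gap of 4.7 kcal/mol, outside the margin. This step's reaction energy is better taken from ωB97M-V/def2-TZVP, which on the same geometries gives -68.3 kcal/mol.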